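`C[CH:2]=[N+:1]=[N-:3].CO[C:7]#[CH:6]`

We start with what sits around the reacting atoms: a methyl group and a hydrogen on C2, the carbon end of the diazo unit, a methoxy group on C7, one end of the triple bond, and a hydrogen on C6. Here is the whole step on the board: `C[CH:2]=[N+:1]=[N-:3].CO[C:7]#[CH:6]>>CO[C:7]1=[CH:6][C@H:2](C)[N:1]=[N:3]1`. The new bonds are C2-C6 and N3-C7, and in the drawn product they close a ring of five atoms.

The step drawn here, read from left to right, is a 1,3-dipolar cycloaddition of a diazo compound to an alkyne.

What would we say from the structures alone? The forecaster reasoned that the methoxy group would place electron density on C6 and leave C7 relatively electron poor. It reasoned that C2 should seek C7, so the drawn pairing should be the mismatched one. The forecaster expected a frontier gap that would not be small and a fair amount of distortion on the way to the transition state. For the other end of the step, the forecaster reasoned that two pi bonds would be traded for two new sigma bonds. It expected a step running downhill since a triple bond would be a poor holder of pi energy.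

Let us fix how we count: unless something else is named, an energy here is an electronic energy at ωB97M-V/def2-TZVP on geometries from B3LYP-D3(BJ)/def2-SVP in the gas phase and a barrier is counted from the separated molecules. The calculation finds a barrier of 15.3 kcal/mol in electronic energy above the separated molecules at ωB97M-V/def2-TZVP//B3LYP-D3(BJ)/def2-SVP in the gas phase. The blind forecast of 14.0 kcal/mol for the barrier in electronic energy above the separated molecules at ωB97M-V/def2-TZVP//B3LYP-D3(BJ)/def2-SVP in the gas phase proved 1.3 kcal/mol too low, which counts as a hit.

Now we walk through the kinds of energy at this same saddle point. With zero-point energy we arrive at a barrier of 16.5 kcal/mol in electronic energy with zero-point energy above the separated molecules at ωB97M-V/def2-TZVP//B3LYP-D3(BJ)/def2-SVP in the gas phase. For the enthalpy we write a barrier of 15.8 kcal/mol in enthalpy above the separated molecules at ωB97M-V/def2-TZVP//B3LYP-D3(BJ)/def2-SVP in the gas phase. The free energy brings a barrier of 28.4 kcal/mol in free energy (harmonic, 1 atm) above the separated molecules at ωB97M-V/def2-TZVP//B3LYP-D3(BJ)/def2-SVP in the gas phase. Treating the low modes differently, we have a barrier of 28.8 kcal/mol in free energy (low modes after Grimme, 1 atm) above the separated molecules at ωB97M-V/def2-TZVP//B3LYP-D3(BJ)/def2-SVP in the gas phase.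

The standard state of a free energy for dissolved species is the reference concentration at which each species is counted, by convention unit molarity. On that footing the harmonic treatment offers a barrier of 26.5 kcal/mol in free energy (harmonic, 1 M) above the separated molecules at ωB97M-V/def2-TZVP//B3LYP-D3(BJ)/def2-SVP in the gas phase. The low-mode treatment offers a barrier of 26.9 kcal/mol in free energy (low modes after Grimme, 1 M) above the separated molecules at ωB97M-V/def2-TZVP//B3LYP-D3(BJ)/def2-SVP in the gas phase.

So far our zero has been the two molecules apart. The partners can also meet first and start from their complex. Counted from there, the calculation has a barrier of 18.1 kcal/mol in electronic energy above the complex of the two partners at ωB97M-V/def2-TZVP//B3LYP-D3(BJ)/def2-SVP in the gas phase. For the low-mode free energy we then write a barrier of 20.9 kcal/mol in free energy (low modes after Grimme, 1 atm) above the complex of the two partners at ωB97M-V/def2-TZVP//B3LYP-D3(BJ)/def2-SVP in the gas phase.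

Where does the step lead?

The step has a -69.4 kcal/mol reaction energy in electronic energy between the separate, relaxed molecules of the two sides at ωB97M-V/def2-TZVP//B3LYP-D3(BJ)/def2-SVP in the gas phase.

The blind forecast of -44.0 kcal/mol for the reaction energy in electronic energy between the separate, relaxed molecules of the two sides at ωB97M-V/def2-TZVP//B3LYP-D3(BJ)/def2-SVP in the gas phase proved 25.4 kcal/mol too high.

The path has a -65.5 kcal/mol reaction energy in electronic energy between the minima at the two ends of the path at ωB97M-V/def2-TZVP//B3LYP-D3(BJ)/def2-SVP in the gas phase.

The geometry method has a -61.4 kcal/mol reaction energy in electronic energy between the minima at the two ends of the path at B3LYP-D3(BJ)/def2-SVP in the gas phase.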